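What could the forecaster see? It had the structures, the bonds that change, the level, the medium and the question asked. What it could not see was any number of the calculation. You start from the same place, with the step as drawn: `COC(=O)C[N+:2](=[CH2:9])[O-:5].C1C[CH:1]=[CH:3]O1>>COC(=O)C[N:2]1[CH2:9][C@H:1]2CCO[C@H:3]2[O:5]1`.

As drawn, from left to right, this step is a 1,3-dipolar cycloaddition of a nitrone to an alkene.

Partner A is `[CH2:9]=[N+:2]([O-:5])CC(=O)OC`, which bears N2, O5 and C9, and partner B is `[CH:1]1=[CH:3]OCC1`, which bears C1 and C3.

Read the drawing slowly. In partner A, N2 has a double bond to the methylene carbon C9 and a single bond to the negatively charged O5, and the same N2 carries the arm with the ester group. Partner B is a ring of five atoms with one oxygen in it. Its double bond runs between C1 and C3, and C3 is the carbon joined to the ring oxygen. Which bonds must form? C9-C1 forms and O5-C3 forms, and those two new bonds close a second ring of five atoms through N2, C9, C1, C3 and O5. C9-N2 drops to a single bond, and so does C1-C3.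

What can you reason from that alone? The forecaster reasoned that the ring oxygen of partner B would push electron density onto C1, and that C3 would be the acceptor end. It thought of C9 as the electrophilic end of partner A. The forecaster concluded that C9-C1 would be the shorter of the two forming bonds at the transition state, and that O5-C3 would trail it. It guessed a length for each of them. The forecaster judged that an unsubstituted carbon at C9 and an electron-rich alkene would decide the height of the barrier, and it guessed a figure for that height. Where on the path should the saddle point sit? The forecaster expected a central transition state.

Now to the calculation, beginning with the height of the climb. Unless something else is named, barriers are counted from the complex of the two partners and given in electronic energy, in the gas phase, at ωB97M-V/def2-TZVP//B3LYP-D3(BJ)/def2-SVP.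

For this step the calculation gives a barrier of 16.3 kcal/mol above the complex of the two partners, in electronic energy at ωB97M-V/def2-TZVP//B3LYP-D3(BJ)/def2-SVP in the gas phase.

The blind forecast of 15.0 kcal/mol for the barrier in electronic energy above the complex of the two partners at ωB97M-V/def2-TZVP//B3LYP-D3(BJ)/def2-SVP in the gas phase lies 1.3 kcal/mol under the calculated value and counts as a hit.

And where does the path end? It ends in the product `COC(=O)CN1C[C@H]2CCO[C@H]2O1`, with a reaction energy that comes to -36.4 kcal/mol between the minima at the two ends of the path, in electronic energy at ωB97M-V/def2-TZVP//B3LYP-D3(BJ)/def2-SVP in the gas phase.

Go back up to the saddle point and look at its motion. The optimised structure has a single imaginary frequency of 378i cm-1. What are the atoms doing along that one mode? Of the stretching of the two forming bonds in the imaginary mode, C9-C1 makes up 72%.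

Now the geometry of the two new bonds, beginning with the carbon-carbon bond. Here the saddle point shows a C9-C1 distance of 2.22 Å at the transition state.

The forecast of 2.15 Å for C9-C1 is 0.07 Å shorter than the calculated value and counts as a hit.

For scale, set beside it a C9-C1 distance of 1.54 Å at the product end of the path.

And the carbon-oxygen bond? The same structure has an O5-C3 distance of 2.26 Å at the transition state.

The forecast of 2.32 Å for O5-C3 is 0.06 Å longer than the calculated value and counts as a hit.

Its counterpart in the finished ring is an O5-C3 distance of 1.44 Å at the product end of the path.

What do the frontier orbitals of the separate partners look like? Partner A brings the HOMO of partner A at -6.1 eV at B3LYP-D3(BJ)/def2-SVP and the LUMO of partner A at -0.7 eV at B3LYP-D3(BJ)/def2-SVP. Partner B brings the HOMO of partner B at -5.8 eV at B3LYP-D3(BJ)/def2-SVP and the LUMO of partner B at 0.8 eV at B3LYP-D3(BJ)/def2-SVP. Pair them crosswise and you have two gaps to compare.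

The gap from the HOMO of partner A to the LUMO of partner B at B3LYP-D3(BJ)/def2-SVP, 6.9 eV, is larger than the gap from the HOMO of partner B to the LUMO of partner A at B3LYP-D3(BJ)/def2-SVP, 5.0 eV.

Two further measures come in now, charge and bond order. By bond order is meant the Wiberg bond order in the IAO basis, by charge the IAO charge, at B3LYP-D3(BJ)/def2-SVP.

What about the charges on the reacting atoms? Set each atom's two values side by side. At the methylene end of the dipole the calculation has -0.26 e on C9 at the reactant end of the path and -0.19 e on C9 at the transition state. At the oxygen end you read -0.52 e on O5 at the reactant end of the path and -0.48 e on O5 at the transition state. On the alkene of partner B there stand -0.23 e on C1 at the reactant end of the path and -0.24 e on C1 at the transition state. Its other carbon has 0.04 e on C3 at the reactant end of the path and 0.11 e on C3 at the transition state.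

Does the path pass through any intermediate stage? Along the path the bonds change in one stage.

How far have the bonds come at the saddle point, then? The two new bonds show a C9-C1 bond order of 0.36 at the transition state and an O5-C3 bond order of 0.25. Among the bonds of the partners themselves you find a C9-N2 bond order of 1.38, a C1-C3 bond order of 1.48 and an N2-O5 bond order of 1.21.

Put the new bonds on a scale from start to finish. C9-C1 stands at 36% of its change in bond order, and O5-C3 stands at 27% of its change in bond order.

On average the two forming bonds stand at 32% of their change in bond order.

The blind forecast that the transition state would be central does not hold: this is an early transition state.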